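A tert-butyl ester sits right next to the reacting carbon here, and a methyl group sits on the sulfur: `CC(C)(C)OC(=O)[C@H:3]([C:8]#[CH:6])[O:7][S:1]C>>CC(C)(C)OC(=O)[CH:3]=[C:8]=[CH:6][S@@:1](C)=[O:7]`. As drawn, from left to right, this step is a [2,3]-sigmatropic rearrangement of a propargylic sulfenate to an allenyl sulfoxide. In the reactant, C3 is a stereocentre carrying four different things: one hydrogen, the carbonyl carbon of the ester, the alkyne carbon C8 and the oxygen O7. O7 links C3 to S1, and S1 carries the methyl group, so the sulfur is held by one oxygen and one carbon. The alkyne is terminal: C8 is bonded to C3, and C6 at the open end carries one hydrogen. The tert-butyl group stays on its ester oxygen, and the ester carbonyl stays as drawn on both sides of the arrow. Now the changes. C6-S1 forms, a new bond from the terminal alkyne carbon to the sulfur. C3-O7 breaks, so the oxygen leaves the carbon that holds the ester. C8-C3 rises to a double bond. The C6-C8 triple bond drops to a double bond. O7-S1 rises to a double bond. What is new in the product is the allene, with C8 between C3 and C6: C3 now bears the ester and one hydrogen, C6 bears one hydrogen and the sulfur, and S1 is a stereocentre bearing the methyl group, O7 and C6. The stereocentre at C3 is gone as drawn. At the saddle point, the reacting atoms C3, C8, C6, S1 and O7 form a ring of five atoms. The geometries come from B3LYP-D3(BJ)/def2-SVP; the barriers, electronic energies in the gas phase, count from the reactant at its lowest located minimum. 20.0 kcal/mol at B3LYP/def2-SVP, 19.2 kcal/mol at B3LYP-D3(BJ)/def2-SVP: this step's barrier moves by -0.8 kcal/mol between the two. In its class, 42 steps computed alike, the same change comes to -2.3 kcal/mol in the median and to between -4.0 kcal/mol and -0.5 kcal/mol in eight of ten: this step lies inside that span. The barrier at B3LYP/def2-SVP with the class's median added came within 1.8 kcal/mol of the barrier at B3LYP-D3(BJ)/def2-SVP in eight of ten or more of these steps: allow for as much on a next step of the class. On this step itself 20.0 kcal/mol with the median added gives 17.7 kcal/mol, 1.5 kcal/mol from the 19.2 kcal/mol at B3LYP-D3(BJ)/def2-SVP: within that allowance; without the median added the miss is 0.8 kcal/mol; this step is itself among the 42 steps counted.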